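`C/[N:9]=[N+:4](/C)[O-:7].CO[C:1]#[CH:8]`

Look at the two drawings before anything else. Both reactions start from the same partner, `C/[N:9]=[N+:4](/C)[O-:7]`: N9 and N4 each carry a methyl group, N4 has the positive formal charge and O7 the negative one. What does it meet? It meets a terminal alkyne with a hydrogen on C8 and the varied group on C1: a methoxy group in `[CH:8]#[C:1]OC`, a methyl group in `[CH:8]#[C:1]C`. Which bonds must form? N9-C8 forms and O7-C1 forms, and a ring of five atoms closes. The changed group stands directly on C1, an atom that gains a bond.

What might you make of that from the structures alone? The forecaster reasoned that a methoxy group would push electron density onto C8 and leave C1 depleted. It argued that O7 should attack C1 while C8 should pair with N9. The forecaster expected a methyl group to polarise the alkyne the same way but more weakly. The forecaster thought that the methoxy group would also strengthen the interaction of the alkyne's filled orbital with the empty orbital of its partner. The forecaster concluded that the methoxy member would have the lower barrier, and it guessed a size for the gap.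

Unless something else is named, an energy here is an electronic energy at ωB97M-V/def2-TZVP on geometries from B3LYP-D3(BJ)/def2-SVP in the gas phase, and a barrier is counted from the separated molecules. The blind forecast that the methoxy member would have the lower barrier holds: the barrier in electronic energy above the separated molecules at ωB97M-V/def2-TZVP//B3LYP-D3(BJ)/def2-SVP in the gas phase for the methoxy member, 26.6 kcal/mol, is lower than that for the methyl member, 28.0 kcal/mol. On the size of the gap, the blind forecast of 3.5 kcal/mol for the gap by which the methoxy member would lie below the other, both barriers taken in electronic energy above the separated molecules at ωB97M-V/def2-TZVP//B3LYP-D3(BJ)/def2-SVP in the gas phase, came out 2.1 kcal/mol too large.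

How far apart do the two barriers stand in the calculation? The barrier in electronic energy above the separated molecules at ωB97M-V/def2-TZVP//B3LYP-D3(BJ)/def2-SVP in the gas phase of the methyl member lies 1.4 kcal/mol above that of the methoxy member. Set that beside a second pair of barriers: the barrier in electronic energy above the separated molecules at B3LYP-D3(BJ)/def2-SVP in the gas phase for the methyl member, 22.9 kcal/mol, is higher than that for the methoxy member, 20.5 kcal/mol. And where does the step end? The reaction energy in electronic energy between the separate, relaxed molecules of the two sides at ωB97M-V/def2-TZVP//B3LYP-D3(BJ)/def2-SVP in the gas phase for the methyl member, -33.1 kcal/mol, is higher than that for the methoxy member, -42.0 kcal/mol.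

Now go to the transition states, and keep one convention in mind: the charges are IAO charges and the bond orders are of Wiberg's kind, in the IAO basis, at B3LYP-D3(BJ)/def2-SVP. The transition state is early in both members. Start with the varied group's own carbon, where O7-C1 forms, and then take N9-C8 at the terminal carbon. The two members are about the same in the share of its change in bond order that N9-C8 has made, the share of its change in bond order that O7-C1 has made and the charge on N9, all at the transition state.

What about the atoms themselves? On the carbon that bears the group, the charge on C1 at the transition state of the methyl member, 0.04 e, is more negative than that at the transition state of the methoxy member, 0.19 e. The oxygen bonding to that carbon shows -0.43 e on O7 at the transition state of the methoxy member beside -0.41 e on O7 at the transition state of the methyl member. At the terminal carbon, the charge on C8 at the transition state of the methyl member, -0.24 e, is more positive than that at the transition state of the methoxy member, -0.31 e.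

Does the charge on C8 at the transition state go along with the barrier here?

In this pair the lower barrier in electronic energy above the separated molecules at ωB97M-V/def2-TZVP//B3LYP-D3(BJ)/def2-SVP in the gas phase goes with the more negative charge on C8 at the transition state.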